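Start with what the drawings show. One molecule, `C=CC[N+:9](=[CH2:1])[O-:7]`, has a terminal methylene carbon C1 doubly bonded to a positively charged N9, which also carries the negatively charged O7 and an allyl group. The other, `O=C1[CH:3]=[CH:2]CO1`, is a five-membered lactone ring holding the C2-C3 double bond. C3 sits next to the carbonyl carbon, and C2 sits next to the ring methylene that is bonded to the ring oxygen. For naming, partner A is `C=CC[N+:9](=[CH2:1])[O-:7]`, which bears C1, O7 and N9, and partner B is `O=C1[CH:3]=[CH:2]CO1`, which bears C2 and C3.

Bookkeeping of bonds comes next. C1-C2 forms and O7-C3 forms, which closes a new ring fused onto the lactone. C1-N9 drops to a single bond and C2-C3 drops to a single bond. The reacting atoms make a ring of five atoms at the transition state, and the approach is exo.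

What would one guess without numbers? The forecaster reasoned that the oxygen end of the dipole is its nucleophilic terminus. It mistakenly thought that C3 is the position of the alkene that a nucleophile would attack, and that C2 is not activated in the same way; in fact the carbonyl activates C2, the β carbon. The forecaster pictured the occupied frontier orbital of the dipole meeting the empty one of the alkene. From that it expected O7-C3 to be the more advanced of the two new bonds at the transition state, with the closer contact, and it expected C1-C2 to trail with a wider gap. For the barrier, the forecaster reasoned that the lactone should help electronically while the ring fusion should cost something.

Now the geometry. The optimised saddle point has 2.08 Å for C1-C2 and 2.15 Å for O7-C3 at the transition state. The guess that O7-C3 would be the closer contact did not hold. On the carbon-carbon contact, the forecast of 2.22 Å for C1-C2 came out 0.14 Å too long, which counts as a hit. The forecast of 2.02 Å for O7-C3 came out 0.13 Å too short, which counts as a hit.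

How far has each bond come? A note on terms: by bond order is meant the Wiberg bond order in the IAO basis, by charge the IAO charge, at B3LYP-D3(BJ)/def2-SVP. In those terms C1-C2 has made 46% of its change in bond order at the transition state, and O7-C3 has made 34% of its change in bond order. The blind forecast that O7-C3 would be further along than C1-C2 at the transition state has the numbers leaning against it: they put C1-C2 ahead, though not by enough on every measure for a firm call. As for the location on the path, the saddle point is central, and the path has a single stage.

Which partner gives electrons? By the frontier orbitals, the gap from the HOMO of partner B to the LUMO of partner A at B3LYP-D3(BJ)/def2-SVP, 6.8 eV, is larger than the gap from the HOMO of partner A to the LUMO of partner B at B3LYP-D3(BJ)/def2-SVP, 4.6 eV. In the charges, partner A has given up 0.06 e of charge at the transition state.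

Finally the energies, with the convention noted once: energies are given in free energy (harmonic, 1 M) at ωB97M-V/def2-TZVP//B3LYP-D3(BJ)/def2-SVP in the gas phase, unless something else is named, and a barrier is counted from the complex of the two partners. The climb comes out as a barrier of 20.2 kcal/mol in free energy (harmonic, 1 M) above the complex of the two partners at ωB97M-V/def2-TZVP//B3LYP-D3(BJ)/def2-SVP in the gas phase. The step ends with a -17.2 kcal/mol reaction energy in free energy (harmonic, 1 M) between the minima at the two ends of the path at ωB97M-V/def2-TZVP//B3LYP-D3(BJ)/def2-SVP in the gas phase. For the height of the climb, the blind forecast of 24.0 kcal/mol for the barrier in free energy (harmonic, 1 M) above the complex of the two partners at ωB97M-V/def2-TZVP//B3LYP-D3(BJ)/def2-SVP in the gas phase came out 3.8 kcal/mol too high.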